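`CC(C)CC1([S@H+:8][SiH2-:4])CC1>>CC(C)CC1([S:8][SiH3:4])CC1`

`CC(C)(C)C1([S@@H+:8][SiH2-:4])CC1>>CC(C)(C)C1([S:8][SiH3:4])CC1`

The pair shown is made of two reactions of a single class: each time, from left to right as drawn, a shift of a hydrogen from sulfur to silicon in the Lewis adduct of a silylene with a single thiol molecule, the second half of the insertion into the S-H bond, computed in the gas phase.

The single change between the two structures is one group on the cyclopropane ring: the isobutyl member has an isobutyl group there, the tert-butyl member a tert-butyl group. On the left-hand side of each reaction stands the adduct: S8 carries a positive formal charge and holds the ring carbon, H8 and Si4, while Si4 carries a negative formal charge and two hydrogens of its own. On the right-hand side stands a neutral sulfide: S8 holds the ring carbon and Si4, and Si4 holds three hydrogens. In both members the Si4-H8 bond forms, the S8-H8 bond breaks, and the two formal charges are gone. The changed group stands on the ring carbon bonded to S8, on each side alike: it is on no atom whose bonds change, but next to one, S8, with Si4 beyond it.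

Reaction energies are ranked with their signs, the more negative being the lower, and not ranked at 1.0 kcal/mol or less apart; the level B3LYP-D3(BJ)/def2-SVP and the gas phase are common to the four reaction energies; structures are not part of the comparison: reactants and products are those of B3LYP-D3(BJ)/def2-SVP, and so are the harmonic frequencies; one definition serves both members: right-hand side less left-hand side, taken between the reactant and the product, each at its lowest located minimum; the zero-point-corrected energy of a molecule is its electronic energy together with what its harmonic vibrations hold at absolute zero.

The reaction energies in electronic energy are -43.6 kcal/mol (the isobutyl member) and -42.0 kcal/mol (the tert-butyl member); the isobutyl member's reaction energy is the lower of the two, by 1.6 kcal/mol.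

In the zero-point-corrected energy, -42.9 kcal/mol is computed as the reaction energy of the isobutyl member, -41.3 kcal/mol as that of the tert-butyl member: the isobutyl member is lower in reaction energy by 1.6 kcal/mol.

The tert-butyl member's reaction energy less the isobutyl member's equals the energy of an exchange on paper, in which the tert-butyl member's reaction runs forwards and the isobutyl member's backwards.

The step from electronic energy to the zero-point-corrected energy changes the reaction energy of the isobutyl member by +0.7 kcal/mol and that of the tert-butyl member by +0.7 kcal/mol: the difference stays at +1.6 kcal/mol, the same to the tenth.

From 117 reactions of this class 123 pairs were formed and counted: a pair's difference changes by a median of 0.1 kcal/mol, against 0.8 kcal/mol for a reaction energy alone, both as sizes; in eight pairs out of ten the change is 0.2 kcal/mol or less; a lower member can be named in electronic energy in 60 pairs: in the zero-point-corrected energy the same member is lower in 54, the other in none, and the call is too close in 6; the pairs counted for the class include this pair.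

In the case of one more pair from this class, carry the difference in electronic energy over unchanged; eight times out of ten the difference in the zero-point-corrected energy lies within 0.2 kcal/mol of that; in 54 of the 60 ranked pairs the lower member stays the same; one reaction energy alone shifts by 0.8 kcal/mol in the median, at least double the 0.1 kcal/mol of a difference; whether the harmonic treatment is right in itself, these counts do not say.

In this pair the difference is the same to the tenth at both settings, within the rule's 0.2 kcal/mol; the isobutyl member stays the lower member, in electronic energy and in the zero-point-corrected energy.

How often such an estimate holds was counted on some computed cases of the class; for further cases it may hold less often.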